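In `O=[C:5]=[CH:2]Cl` the carbon C5 stands at the centre of a cumulated chain: it carries a terminal oxygen by a double bond and is doubly bonded to C2, which bears a chlorine atom and a hydrogen. In `[O:9]=[CH:4]CC(F)F` the aldehyde carbon C4 carries a hydrogen and a methylene group joined to a difluoromethyl end, and it is doubly bonded to O9. Two bonds form, C2-C4 and C5-O9. C2-C5 drops to a single bond, and C4-O9 drops to a single bond. In the drawn product `O=[C:5]1[O:9][C@@H:4](CC(F)F)[C@@H:2]1Cl`, the atoms C5, C2, C4 and O9 make up a four-membered ring; the terminal oxygen stays on C5, the chlorine on C2 and the fluorinated chain on C4.

The saddle point of this step and the minima on both sides were optimised at B3LYP-D3(BJ)/def2-SVP in the gas phase; every other level here is a single point on those geometries. How high is the barrier of this step, what is its reaction energy, and how far does each number differ from level to level? The level is B3LYP-D3(BJ)/def2-SVP in the gas phase and the energies are given in electronic energy, unless something else is named; a barrier is counted from the separated molecules. On this footing the calculation arrives at a barrier in electronic energy above the separated molecules at B3LYP-D3(BJ)/def2-SVP in the gas phase that comes to 11.3 kcal/mol. The step carries a -38.8 kcal/mol reaction energy in electronic energy between the separate, relaxed molecules of the two sides at B3LYP-D3(BJ)/def2-SVP in the gas phase.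

With the basis set changed and the name of the functional kept, what becomes of the barrier? On those geometries the calculation yields a barrier in electronic energy above the separated molecules at B3LYP-D3(BJ)/6-31G(d)//B3LYP-D3(BJ)/def2-SVP in the gas phase that comes to 9.9 kcal/mol. For the two sides it has a -40.2 kcal/mol reaction energy in electronic energy between the separate, relaxed molecules of the two sides at B3LYP-D3(BJ)/6-31G(d)//B3LYP-D3(BJ)/def2-SVP in the gas phase. As for the shift, going from B3LYP-D3(BJ)/def2-SVP to B3LYP-D3(BJ)/6-31G(d)//B3LYP-D3(BJ)/def2-SVP, in electronic energy in the gas phase, lowers the barrier, counted from the separated molecules, by 1.4 kcal/mol.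

Which barrier comes out when the functional is exchanged and the basis set just named is kept? On the same geometries the calculation delivers a barrier in electronic energy above the separated molecules at M06-2X/6-31G(d)//B3LYP-D3(BJ)/def2-SVP in the gas phase that comes to 14.4 kcal/mol. Beside it stands a -43.5 kcal/mol reaction energy in electronic energy between the separate, relaxed molecules of the two sides at M06-2X/6-31G(d)//B3LYP-D3(BJ)/def2-SVP in the gas phase. Going from B3LYP-D3(BJ)/def2-SVP to M06-2X/6-31G(d)//B3LYP-D3(BJ)/def2-SVP, in electronic energy in the gas phase, raises the barrier, counted from the separated molecules, by 3.1 kcal/mol.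

A third functional arrives with a new basis set, so two things differ at once from the starting level. On those geometries the computed result is a barrier in electronic energy above the separated molecules at PBE0-D3(BJ)/def2-TZVP//B3LYP-D3(BJ)/def2-SVP in the gas phase that comes to 11.8 kcal/mol. For the reaction energy there is a -41.4 kcal/mol reaction energy in electronic energy between the separate, relaxed molecules of the two sides at PBE0-D3(BJ)/def2-TZVP//B3LYP-D3(BJ)/def2-SVP in the gas phase. Going from B3LYP-D3(BJ)/def2-SVP to PBE0-D3(BJ)/def2-TZVP//B3LYP-D3(BJ)/def2-SVP, in electronic energy in the gas phase, moves the barrier, counted from the separated molecules, by 0.6 kcal/mol, which counts as about the same.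

Two levels remain, and they share one functional on two basis sets. What does each give on the same geometries? The first has a barrier in electronic energy above the separated molecules at ωB97X-D/6-311+G(d,p)//B3LYP-D3(BJ)/def2-SVP in the gas phase that comes to 18.0 kcal/mol. Its reaction energy is a -38.6 kcal/mol reaction energy in electronic energy between the separate, relaxed molecules of the two sides at ωB97X-D/6-311+G(d,p)//B3LYP-D3(BJ)/def2-SVP in the gas phase. In terms of the shift, going from B3LYP-D3(BJ)/def2-SVP to ωB97X-D/6-311+G(d,p)//B3LYP-D3(BJ)/def2-SVP, in electronic energy in the gas phase, raises the barrier, counted from the separated molecules, by 6.8 kcal/mol. The second has a barrier in electronic energy above the separated molecules at ωB97X-D/def2-TZVP//B3LYP-D3(BJ)/def2-SVP in the gas phase that comes to 18.5 kcal/mol. Beside this barrier stands a -37.2 kcal/mol reaction energy in electronic energy between the separate, relaxed molecules of the two sides at ωB97X-D/def2-TZVP//B3LYP-D3(BJ)/def2-SVP in the gas phase. Finally, going from B3LYP-D3(BJ)/def2-SVP to ωB97X-D/def2-TZVP//B3LYP-D3(BJ)/def2-SVP, in electronic energy in the gas phase, raises the barrier, counted from the separated molecules, by 7.2 kcal/mol.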